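Student: Where does the hydrogen on the methyl group of this molecule go, and how high is the climb?

Tutor: Let us take it slowly and start from the drawing, `C[C:4]#[N+:5][N-:2]/[CH:9]=[C:10](/F)[CH3:1]>>C/[CH:4]=[N:5]/[N:2]=[CH:9]\[C:10](F)=[CH2:1]`. On the left, C4 is the nitrile carbon: it carries a methyl group and is triple-bonded to N5. N5 has the formal positive charge and is joined to N2, which has the formal negative charge. N2 bears the vinyl group through C9, a carbon with one hydrogen of its own, and C9 is double-bonded to C10. C10 carries a fluorine atom and the methyl carbon C1, and C1 holds H1, the hydrogen that moves. Walk along the chain from C1 through C10, C9, N2 and N5 to C4 and you have counted six atoms. On the right, the former H1 sits on C4, which keeps its methyl group, and neither nitrogen has a formal charge. C1 has become a methylene end, and the fluorine stays on C10.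

As drawn, from left to right, this step is a [1,6] shift of hydrogen from a methyl group, cis to the dipole on the far carbon of the vinyl group, to the nitrile carbon of an N-vinyl nitrile imine, giving an azine. This shift is one of two rival steps of this nitrile imine, and this calculation does not show it to beat the other, ring closure to a 4H-pyrazole.

Now read the bond changes from the two drawings. H1-C4 forms and H1-C1 breaks. C1-C10 rises to a double bond, C10-C9 drops to a single bond, and C9-N2 rises to a double bond. N5-C4 goes from a triple bond to a double bond.

To follow this along the path we need two conventions. What follows is electronic energy at B3LYP-D3(BJ)/def2-SVP in the gas phase, with each barrier counted from the minimum at the reactant end of the path, wherever nothing else is named. The bond orders are of Wiberg's kind, in the IAO basis and the charges are IAO charges.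

Keep your eye on H1 between its two carbons, C1 and C4. The point at 8% of the stretch of the path in which the bonds change has an electronic energy at B3LYP-D3(BJ)/def2-SVP in the gas phase of 9.8 kcal/mol above the minimum at the reactant end of the path, with 1.95 Å for H1-C4 (bond order 0.06), 1.11 Å for H1-C1 (0.88).

Where does the transition state lie? The transition state comes at 53% of the stretch of the path in which the bonds change. The climb to it is a barrier that comes to 21.2 kcal/mol above the minimum at the reactant end of the path, in electronic energy at B3LYP-D3(BJ)/def2-SVP in the gas phase. Beside it stands a barrier that comes to 22.5 kcal/mol above the minimum at the reactant end of the path, in electronic energy at ωB97M-V/def2-TZVP//B3LYP-D3(BJ)/def2-SVP in the gas phase.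

Is this transition state early or late? Early or late is judged here by the bond orders: on average the two forming and breaking bonds have come 48% of their way at the transition state (early under 40%, late over 60%), which makes it central; the place on the way, in per cent of the stretch, is a second measure. At the transition state, H1-C1 and H1-C4 are about equally far along. The path has a single stage.

And where does H1 stand on the product side of the saddle point? The point at 95% of the stretch of the path in which the bonds change has an electronic energy at B3LYP-D3(BJ)/def2-SVP in the gas phase of 6.3 kcal/mol above the minimum at the reactant end of the path, with 1.10 Å for H1-C4 (bond order 0.86), 1.99 Å for H1-C1 (0.05). The point at 95% of that stretch is not the path's end: its energy stands 28.6 kcal/mol above the minimum at the product end of the path. The step has a reaction energy of -22.3 kcal/mol between the minima at the two ends of the path, in electronic energy at B3LYP-D3(BJ)/def2-SVP in the gas phase.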